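How high is the barrier here? I turn to the drawing.

`c1(ccc(cc1)-c1s/c(n(n1)C)=[N:1]\[C@@H:7]1[CH2:4][C@@H:5]([CH2:8][CH2:6][CH2:2]1)[OH:3])C(N)=O`

I start at N1. It has a double bond to a carbon of a five-membered ring. That ring holds a sulfur atom, a methylated nitrogen and a second ring nitrogen. Its far carbon bears a benzene ring, and an amide sits at the opposite end of that benzene ring. N1 also bonds to C7. C7 belongs to a saturated six-membered ring, and this ring is the moving part: C7-C2, C2-C6, C6-C8, C8-C5, C5-C4, C4-C7. C5 carries the hydroxyl O3. Only C4 lies between C7 and C5.

The step is a cyclohexane ring leaving its chair. I want numbers for it, and I know where mine come from. The neural network potential OrbMol v2 produced both geometries and energies. I look at the start first. N1 on C7 is axial and O3 on C5 is axial in the starting chair. A chair with an axial group need not be the lower of the ring's two chairs. I keep that in mind.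

The forecaster saw that the hydroxyl hydrogen on O3 could point straight at the lone pair of N1, closing a six-membered loop through C7, C4 and C5. That nitrogen looked electron-rich, joined as it was to the ring bearing sulfur and a methylated nitrogen, and the forecaster took the start for a well-stabilised minimum whose crowding was more than repaid. Leaving the chair, the forecaster reasoned, released some crowding against the ring hydrogens and pulled both numbers down a little, while twisting bent the hydrogen bond and pushed them back up. The bond could survive in weakened form, and the two effects looked roughly to cancel, with the strained bond slightly ahead. The heterocycle and its aryl amide tail lay far off and were expected simply to swing along. The forecaster therefore settled on values close to those of the unsubstituted ring.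

I open the calculation and follow the ring from start to end. The ring begins as a chair and ends as a twist-boat. The total pucker of the ring goes from 0.57 Å in the chair to 0.58 Å in the transition structure and to 0.78 Å in the twist-boat. Every bond stays as drawn. I move on to the energies.

Numbers mean gas-phase electronic energy, counted from the first minimum. I read off a barrier of 10.8 kcal/mol. The path started from a single initial conformer. I hold the forecast against it. For the barrier the guess stood at 10.5 kcal/mol, 0.3 kcal/mol too low. I look at the end of the step. The step ends 5.6 kcal/mol above its start. For the end minus the start the guess stood at 5.5 kcal/mol, 0.1 kcal/mol too low. I note the reference behind these numbers. The potential approximates ωB97M-V in def2-TZVPD. I also write down a barrier of 5.2 kcal/mol for the way back. That is the last entry in my notes. The step stops before the inverted chair, which was not calculated.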